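`Fc1cc(F)cc([C:6]2=[CH:2][C:5](=[O:10])[C:7](=[O:9])[O:4]2)c1>>Fc1cc(F)cc([C:6]([CH:2]=[C:5]=[O:10])=[O:4])c1.[C-:7]#[O+:9]`

`FC(F)[C:6]1=[CH:2][C:5](=[O:10])[C:7](=[O:9])[O:4]1>>FC(F)[C:6]([CH:2]=[C:5]=[O:10])=[O:4].[C-:7]#[O+:9]`

One class holds both reactions shown: taken from left to right as drawn, either one is a loss of carbon monoxide from a furan-2,3-dione to an alpha-oxoketene.

The single change between the two structures is the group on C6: a 3,5-difluorophenyl ring in the 3,5-difluorophenyl member, a difluoromethyl group in the difluoromethyl member. On the left-hand side of each reaction stands one molecule, built on a five-membered ring of four carbons and one oxygen. In it, C6 and C2 are joined by a double bond, C5 bears O10 and C7 bears O9 as carbonyl oxygens, and O4 closes the ring between C7 and C6. On the right-hand side stand two molecules: an open chain and carbon monoxide, which consists of C7 and O9. The chain runs from the group through C6, which now bears O4 as a carbonyl oxygen, to C2 and on to C5, which ends in O10. Two bonds are gone, O4-C7 and C7-C5, and with them the ring. The right-hand side has no new bond between atoms that are unbonded on the left-hand side. Of the bonds that remain, O4-C6 and C5-C2 rise to double bonds, C2-C6 drops to a single bond, and C7-O9 rises to a triple bond. The changed group stands on C6 on both sides of each reaction: directly on an atom whose bonds change, and on the left-hand side two atoms off C7, with C6 and O4 between.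

Gas phase and electronic energy are common to the four reaction energies; a reaction energy is, for both members, the difference between the separate, relaxed molecules of the two sides, left-hand side subtracted from right-hand side; two reaction energies within 1.0 kcal/mol of each other are too close to call; otherwise the more negative one is named as the lower; the same structures, those optimised at B3LYP-D3(BJ)/def2-SVP, are used at both levels.

At B3LYP-D3(BJ)/def2-SVP the reaction energy of the 3,5-difluorophenyl member is 21.3 kcal/mol and that of the difluoromethyl member 16.5 kcal/mol; the difference comes to 4.8 kcal/mol, and the lower value belongs to the difluoromethyl member.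

The 3,5-difluorophenyl member has a reaction energy of 14.8 kcal/mol at B3LYP-D3(BJ)/def2-TZVP, the difluoromethyl member one of 9.4 kcal/mol: a difference of 5.4 kcal/mol, and the difluoromethyl member lies lower.

The difluoromethyl member's reaction energy less the 3,5-difluorophenyl member's equals the energy of an exchange on paper, in which the difluoromethyl member's reaction runs forwards and the 3,5-difluorophenyl member's backwards.

The 3,5-difluorophenyl member's reaction energy shifts by -6.5 kcal/mol between B3LYP-D3(BJ)/def2-SVP and B3LYP-D3(BJ)/def2-TZVP; the difluoromethyl member's shifts by -7.1 kcal/mol; that takes the difference from -4.8 kcal/mol to -5.4 kcal/mol: a change of 0.6 kcal/mol.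

For this class the count runs over 391 pairs, which draw on 284 reactions: by size, reaction energies shift by 6.5 kcal/mol in the median and differences change by 0.3 kcal/mol; eight in ten differences change by no more than 0.7 kcal/mol; of 231 pairs with a lower member at B3LYP-D3(BJ)/def2-SVP, that member is still the lower at B3LYP-D3(BJ)/def2-TZVP in 220, the other one in none, and the call is too close in 11; this pair is one of the pairs counted for the class.

In the case of one more pair from this class, estimate the difference at B3LYP-D3(BJ)/def2-TZVP by the one at B3LYP-D3(BJ)/def2-SVP; eight times out of ten the two lie within 0.7 kcal/mol; the ranking is kept in 220 of 231 ranked pairs; a difference changes by 0.3 kcal/mol in the median, a reaction energy on its own shifts by 6.5 kcal/mol: at least twice as much; the counts compare one setting with the other and give no verdict on either level.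

This pair's own difference changes by 0.6 kcal/mol between the two settings, within the rule's 0.7 kcal/mol; and the difluoromethyl member keeps the lower reaction energy from B3LYP-D3(BJ)/def2-SVP to B3LYP-D3(BJ)/def2-TZVP.

How often such an estimate holds was counted on some computed cases of the class; for further cases it may hold less often.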